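Question: which bonds change in the step `[H]/[N:7]=[C:9](/[CH:8]=[CH:2]\C)[N:6](C)N>>C[CH:2]([CH:8]=[C:9]=[NH:7])[N:6](C)N`, and what barrier does the step have?

The bond to be made is N6-C2 and the bond to be broken is N6-C9. The steps of its class are taken from two public data sets and computed anew: those in which the same pattern of bonds between the same elements forms, breaks and changes in order.

The step takes one molecule to one molecule, with the same atoms on both sides. Both species are drawn as open chains, with no ring and no formal charge. In the reactant, C9 bears three neighbours: N7 through a double bond, and C8 and N6 through single bonds. N7 carries one hydrogen. Besides C9, N6 carries a methyl group and an amino group, and neither group takes part in the bond changes. C8 carries one hydrogen and is joined by a double bond to C2, which carries one hydrogen and a methyl group. The three carbons C9, C8 and C2 stay linked in that order throughout, and N6 starts on one end of this unit and finishes on the other, with its methyl and amino groups still attached. No hydrogen changes its atom. C8-C2 drops to a single bond, and C9-C8 rises to a double bond. At the saddle point, four of the five labelled atoms form a ring, namely N6, C2, C8 and C9, and the C9-N7 bond lies outside that ring. What is new in the product is the saturated carbon C2, which now bears N6, C8, its methyl group and its hydrogen, and the two-neighbour carbon C9, drawn with a double bond to C8 and a double bond to N7.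

Both barriers are electronic energies in the gas phase, counted from the minimum at the reactant end of the path, on geometries from B3LYP-D3(BJ)/def2-SVP. At M06-2X/def2-TZVP this step's barrier is 58.9 kcal/mol, at ωB97M-V/def2-TZVP 57.9 kcal/mol: a move by -1.0 kcal/mol. For that change the class's median is -1.5 kcal/mol over 181 steps computed alike; eight of ten lie between -2.2 kcal/mol and -0.9 kcal/mol; this step lies inside that span. The barrier at M06-2X/def2-TZVP with the class's median added came within 0.7 kcal/mol of the barrier at ωB97M-V/def2-TZVP in eight of ten or more of these steps: allow for as much on a next step of the class. For this step too the sum came within the allowance: 57.4 kcal/mol, 0.5 kcal/mol from its barrier at ωB97M-V/def2-TZVP; taken as it is, the barrier at M06-2X/def2-TZVP misses that at ωB97M-V/def2-TZVP by 1.0 kcal/mol; this step is itself among the 181 steps counted.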